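Notes to self on the ring contraction of `C[c:3]1o[n:1](C)[c:5](=[O:4])[cH:7]1` to `C[C:3]1([CH:7]=[C:5]=[O:4])O[N:1]1C`.

Start with what sits where. The reactant is a five-membered ring holding a ring oxygen, N1, C5, C7 and C3. N1 bears a methyl group and is bonded to the ring oxygen on one side and to the carbonyl carbon C5 on the other. C5 carries the exocyclic oxygen O4. C7 is the lone ring carbon with a hydrogen, between C5 and C3. C3 bears the other methyl group and is bonded to the ring oxygen.

In the product, N1, C3 and the ring oxygen make up a three-membered ring, and the chain C7, C5, O4 hangs off C3 as a ketene. Reading one drawing against the other: N1-C3 forms and N1-C5 breaks. C3-C7 drops to a single bond, and C5-C7 rises to a double bond. One bond made, one bond lost, and the five-membered ring is gone.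

At the saddle point four of the five labelled atoms form a ring, and one of the changing bonds lies outside it. The geometries, meaning the saddle point and the minima on both sides, were optimised at B3LYP-D3(BJ)/def2-SVP; every other level is a single point on those structures.

Open questions. How high is the climb out of the reactant minimum? Where does the product minimum lie against it? How does the barrier differ at the other levels?

Convention for what comes next: energies are given in electronic energy at B3LYP-D3(BJ)/def2-SVP in the gas phase, unless something else is named, and a barrier is counted from the minimum at the reactant end of the path.

For the geometry's own level, the climb is an 88.6 kcal/mol barrier in electronic energy above the minimum at the reactant end of the path at B3LYP-D3(BJ)/def2-SVP in the gas phase. The two end minima are separated by a reaction energy in electronic energy between the minima at the two ends of the path at B3LYP-D3(BJ)/def2-SVP in the gas phase that comes to 48.9 kcal/mol.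

Now the same basis set with the dispersion term left off. The single points yield an 88.9 kcal/mol barrier in electronic energy above the minimum at the reactant end of the path at B3LYP/def2-SVP//B3LYP-D3(BJ)/def2-SVP in the gas phase. Against the home level, going from B3LYP-D3(BJ)/def2-SVP to B3LYP/def2-SVP//B3LYP-D3(BJ)/def2-SVP, in electronic energy in the gas phase, moves the barrier, counted from the minimum at the reactant end of the path, by 0.3 kcal/mol, which counts as about the same. The end-to-end result here is a reaction energy in electronic energy between the minima at the two ends of the path at B3LYP/def2-SVP//B3LYP-D3(BJ)/def2-SVP in the gas phase that comes to 49.1 kcal/mol.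

Next, the two levels with the triple-zeta basis set. One of them has an 89.0 kcal/mol barrier in electronic energy above the minimum at the reactant end of the path at M06-2X/def2-TZVP//B3LYP-D3(BJ)/def2-SVP in the gas phase, alongside a reaction energy in electronic energy between the minima at the two ends of the path at M06-2X/def2-TZVP//B3LYP-D3(BJ)/def2-SVP in the gas phase that comes to 42.7 kcal/mol. For the comparison, going from B3LYP-D3(BJ)/def2-SVP to M06-2X/def2-TZVP//B3LYP-D3(BJ)/def2-SVP, in electronic energy in the gas phase, moves the barrier, counted from the minimum at the reactant end of the path, by 0.4 kcal/mol, which counts as about the same.

The remaining level returns an 87.8 kcal/mol barrier in electronic energy above the minimum at the reactant end of the path at ωB97M-V/def2-TZVP//B3LYP-D3(BJ)/def2-SVP in the gas phase, alongside a reaction energy in electronic energy between the minima at the two ends of the path at ωB97M-V/def2-TZVP//B3LYP-D3(BJ)/def2-SVP in the gas phase that comes to 43.7 kcal/mol. Set beside the home level, going from B3LYP-D3(BJ)/def2-SVP to ωB97M-V/def2-TZVP//B3LYP-D3(BJ)/def2-SVP, in electronic energy in the gas phase, moves the barrier, counted from the minimum at the reactant end of the path, by 0.8 kcal/mol, which counts as about the same.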